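`CCSC[C@H](NC(C)=O)[C:6](CCl)=[O:4].[RuH2:1]<-1<-2(<-[P](c3ccccc3)(CC[NH:3]2CC[P]1(c1ccccc1)c1ccccc1)c1ccccc1)<-[C-]#[O+]`

The organic partner is a chloromethyl ketone, with O4 on C6, and it lies against a ruthenium hydride complex that carries H1 on Ru1. On its other side C6 carries a carbon bearing an acetamide group and a chain that ends in an ethyl thioether. `CCSC[C@H](NC(C)=O)[C:6](CCl)=[O:4].[RuH2:1]<-1<-2(<-[P](c3ccccc3)(CC[NH:3]2CC[P]1(c1ccccc1)c1ccccc1)c1ccccc1)<-[C-]#[O+]>>CCSC[C@H](NC(C)=O)[C@@H:6](CCl)[O-:4].[RuH+:1]<-1<-2(<-[C-]#[O+])<-[P](CC[NH:3]2CC[P]1(c1ccccc1)c1ccccc1)(c1ccccc1)c1ccccc1`

What happens here is the shift of a hydride from a pincer complex of ruthenium to a carbonyl group, as far as the ion pair. In the starting complex Ru1 bears carbon monoxide and an amine pincer with two diphenylphosphino arms. Besides H1, Ru1 carries another hydride, and H3 sits on the amine nitrogen N3. A neural network potential named OrbMol v2 provided both geometries and energies. The two drawn molecules make up a single complex at the start, and as drawn, C6-H1 forms, and Ru1-H1 breaks.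

The forecaster was given the structures, the type of step, the method and a remark on the start, and no number. The forecaster noted hydrides opposite each other on the metal, each pushing hard on the other, and it judged H1 unusually hydridic and loosely held. It reasoned that carbon monoxide withdrew some density while the neutral complex remained a strong donor, and it expected the acidic H3 on N3 to hydrogen-bond to O4 as charge built, giving an outer-sphere transfer with bifunctional geometry, although H3 stayed on nitrogen. The forecaster also judged the ketone activated, as the chloromethyl group beside C6 withdrew electrons, lowered the acceptor orbital and stabilised the developing alkoxide. It added that the amide hydrogen on the neighbouring chain could assist O4 while the thioether chain brought only modest bulk, and from these factors it concluded that the barrier was low. It accepted that separating charge in the gas phase was costly, but it reasoned that the ions stayed in tight contact, the cationic metal fragment with its open site holding O4 through the hydrogen bond from H3 and strong electrostatic attraction. It further counted the release of the hydride's strain and the gain of a carbon-hydrogen bond, and it expected a roughly thermoneutral, slightly downhill result. With an easy, almost neutral step and a very reactive hydride, the forecaster placed the saddle somewhat early, with C6-H1 still long and Ru1-H1 stretched only modestly.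

OrbMol v2 approximates ωB97M-V/def2-TZVPD, and a small network taught at that level on like steps corrected its electronic energies. Zero-point energy is not part of the electronic energies, and a hydrogen moves in this step. Barriers are counted from the starting minimum, as gas-phase electronic energy. The step passes over a saddle point 2.9 kcal/mol above the start. The start is one located arrangement of the partners, in one conformer, which need not be the lowest. On the barrier the forecaster said 7.0 kcal/mol, which is 4.1 kcal/mol too high. The product form meets an activation barrier of 7.6 kcal/mol for the way back, and one barrier of the step, forward or back, is near the error of the method. The end lies 4.7 kcal/mol below the start, and for the end minus the start the guess was -3.0 kcal/mol, 1.7 kcal/mol too high.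

C6-H1 is 1.74 Å at the saddle point, and for C6-H1 at the saddle the guess came to 1.65 Å, 0.09 Å too short. Ru1-H1 is 1.78 Å at the transition state, and the guess for Ru1-H1 in the transition structure, 1.81 Å, proved 0.03 Å too long. The angle Ru1-H1-C6 measures 144° in the transition state. On the side of the amine, at the saddle point N3-H3 reads 1.03 Å, and O4···H3 is 1.82 Å at the saddle. The angle N3-H3-O4 is 157° at the saddle. At the saddle point O4-C6 is 1.24 Å, and at the saddle point Ru1-N3 is 2.18 Å. H3 stays on N3, and at the end it holds O4 in an ion pair, and its own move was not followed. At the end H1 still bridges to Ru1, though no bond is drawn. No bond lengths are given for the start and the end, as too few were checked.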